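`C=CC[N+:8](=[CH2:9])[O-:1].CCC[CH:4]=[CH2:7]`

Start with what sits on the reacting atoms. In the first partner, the nitrogen N8 carries an allyl group and a formal positive charge. It is also bonded to the oxygen O1, which bears the formal negative charge, and doubly bonded to C9, a bare methylene end. In the second partner, C4 carries a propyl chain and is doubly bonded to C7, another bare methylene end. Drawn out, the reaction is `C=CC[N+:8](=[CH2:9])[O-:1].CCC[CH:4]=[CH2:7]>>C=CC[N:8]1[CH2:9][CH2:7][C@@H:4](CCC)[O:1]1`.

The step drawn here, read from left to right, is a 1,3-dipolar cycloaddition of a nitrone to an alkene.

Two bonds form, C9-C7 and O1-C4. C9-N8 drops to a single bond, and so does C7-C4. The transition state in hand is the exo one, with the reacting atoms in a ring of five.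

The forecaster reasoned that neither partner was electronically activated. It expected a concerted, somewhat asynchronous path with only moderate matching of the frontier orbitals. The propyl chain should help slightly. For the overall energy, the forecaster reasoned that two pi bonds were being exchanged for two sigma bonds. It expected the nitrone's lost stabilisation to offset part of that gain.

How high is the climb? Unless something else is named, an energy here is an electronic energy at ωB97M-V/def2-TZVP on geometries from B3LYP-D3(BJ)/def2-SVP in the gas phase and a barrier is counted from the separated molecules. For this saddle point, the calculation gives a barrier of 10.6 kcal/mol at ωB97M-V/def2-TZVP//B3LYP-D3(BJ)/def2-SVP in the gas phase, in electronic energy, above the separated molecules. The blind forecast of 17.0 kcal/mol for the barrier in electronic energy above the separated molecules at ωB97M-V/def2-TZVP//B3LYP-D3(BJ)/def2-SVP in the gas phase was 6.4 kcal/mol too high.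

That figure is bare electronic energy, and a working chemist will want the other kinds beside it. Zero-point energy is the energy of vibration that a molecule keeps even in its lowest state. With that term included, the climb comes out as a barrier of 12.0 kcal/mol at ωB97M-V/def2-TZVP//B3LYP-D3(BJ)/def2-SVP in the gas phase, in electronic energy with zero-point energy, above the separated molecules. Enthalpy gives a barrier of 11.5 kcal/mol at ωB97M-V/def2-TZVP//B3LYP-D3(BJ)/def2-SVP in the gas phase, in enthalpy, above the separated molecules. Free energy gives a barrier of 24.6 kcal/mol at ωB97M-V/def2-TZVP//B3LYP-D3(BJ)/def2-SVP in the gas phase, in free energy (harmonic, 1 atm), above the separated molecules. A separate treatment of the low modes gives a barrier of 25.4 kcal/mol at ωB97M-V/def2-TZVP//B3LYP-D3(BJ)/def2-SVP in the gas phase, in free energy (low modes after Grimme, 1 atm), above the separated molecules. A change of standard state brings a barrier of 22.7 kcal/mol at ωB97M-V/def2-TZVP//B3LYP-D3(BJ)/def2-SVP in the gas phase, in free energy (harmonic, 1 M), above the separated molecules and a barrier of 23.5 kcal/mol at ωB97M-V/def2-TZVP//B3LYP-D3(BJ)/def2-SVP in the gas phase, in free energy (low modes after Grimme, 1 M), above the separated molecules.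

Now the method. Keeping the structures of the saddle point and of the minima on both sides as B3LYP-D3(BJ)/def2-SVP gave them, the barrier in electronic energy above the separated molecules in the gas phase is 5.7 kcal/mol at B3LYP-D3(BJ)/def2-SVP, 4.4 kcal/mol at PBE0-D3(BJ)/def2-SVP, 10.6 kcal/mol at ωB97X-D/6-311+G(d,p), 12.1 kcal/mol at ωB97X-D/def2-TZVP and 10.6 kcal/mol at ωB97M-V/def2-TZVP. Each of the other levels can be held against the level of the geometry. With B3LYP-D3(BJ)/def2-SVP as the reference, PBE0-D3(BJ)/def2-SVP//B3LYP-D3(BJ)/def2-SVP gives a barrier, counted from the separated molecules, that is 1.3 kcal/mol lower, in electronic energy in the gas phase. With B3LYP-D3(BJ)/def2-SVP as the reference, ωB97X-D/6-311+G(d,p)//B3LYP-D3(BJ)/def2-SVP gives a barrier, counted from the separated molecules, that is 4.9 kcal/mol higher, in electronic energy in the gas phase. With B3LYP-D3(BJ)/def2-SVP as the reference, ωB97X-D/def2-TZVP//B3LYP-D3(BJ)/def2-SVP gives a barrier, counted from the separated molecules, that is 6.4 kcal/mol higher, in electronic energy in the gas phase.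

Solvent comes last. The barrier, counted from the separated molecules, rises by 1.2 kcal/mol on the way from the gas phase into the SMD (solvation model based on density) continuum model of toluene, at B3LYP-D3(BJ)/def2-SVP, in electronic energy, and the barrier, counted from the separated molecules, rises by 1.4 kcal/mol on the way from the gas phase into a conductor-like polarizable continuum model of toluene, at B3LYP-D3(BJ)/def2-SVP, in electronic energy. The second solvent comes next. The barrier, counted from the separated molecules, rises by 2.0 kcal/mol on the way from the gas phase into the SMD (solvation model based on density) continuum model of acetonitrile, at B3LYP-D3(BJ)/def2-SVP, in electronic energy, and the barrier, counted from the separated molecules, rises by 2.6 kcal/mol on the way from the gas phase into a conductor-like polarizable continuum model of acetonitrile, at B3LYP-D3(BJ)/def2-SVP, in electronic energy.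

That leaves the ring product. The path ends on a -27.4 kcal/mol reaction energy at B3LYP-D3(BJ)/def2-SVP in the gas phase, in electronic energy, between the minima at the two ends of the path. The step shows a -32.9 kcal/mol reaction energy at ωB97M-V/def2-TZVP//B3LYP-D3(BJ)/def2-SVP in the gas phase, in electronic energy, between the minima at the two ends of the path. The calculation also has a -37.4 kcal/mol reaction energy at ωB97M-V/def2-TZVP//B3LYP-D3(BJ)/def2-SVP in the gas phase, in electronic energy, between the separate, relaxed molecules of the two sides. The blind forecast of -30.0 kcal/mol for the reaction energy in electronic energy between the separate, relaxed molecules of the two sides at ωB97M-V/def2-TZVP//B3LYP-D3(BJ)/def2-SVP in the gas phase was 7.4 kcal/mol too high.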